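Which groups sit on the reacting atoms of `O=Cc1cccc(-[c:9]2[n:8][s:5][c:1](=O)[o:7]2)c1>>O=Cc1cccc([C:9]#[N+:8][S-:5])c1.O=[C:1]=[O:7]`? C9 carries a benzene ring, and that ring bears an aldehyde group meta to C9. C1 carries an exocyclic carbonyl oxygen. In the five-membered ring of the reactant, C9 and C1 are linked through O7 on one side and through N8 and S5 on the other.

As drawn, from left to right, this step is a loss of carbon dioxide from a 1,3,4-oxathiazol-2-one to a nitrile sulfide.

What are the two molecules on the product side? One is the nitrile sulfide `O=Cc1cccc([C:9]#[N+:8][S-:5])c1`, in which C9 is bonded to the benzene ring and to N8, and S5 is a terminal atom on N8. N8 is drawn with a formal positive charge and S5 with a formal negative charge. The other is carbon dioxide, `O=[C:1]=[O:7]`, built from C1, O7 and the exocyclic oxygen.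

Which bonds are gone? C9-O7 breaks, and S5-C1 breaks. C9 and S5 end up in one molecule, C1 and O7 in the other.

Which bonds are new? No pair of atoms that was apart in the reactant is bonded on the product side. The new bonds are new in multiplicity: C9-N8, a ring bond in the reactant, is drawn as a triple bond in the product, and C1-O7, also a ring bond, is drawn as a double bond in carbon dioxide.

The comparison is of electronic energies in the gas phase; both levels are run on one set of geometries, from B3LYP-D3(BJ)/def2-SVP; a reaction energy is the difference between the separate, relaxed molecules of the two sides.

At B3LYP/def2-SVP this step's reaction energy is 10.2 kcal/mol; at B3LYP-D3(BJ)/def2-SVP it is 15.1 kcal/mol: a shift of +4.9 kcal/mol.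

In this class, with 261 steps counted, the same change of level shifts the reaction energy by +4.8 kcal/mol in the median, by +4.5 kcal/mol to +5.3 kcal/mol in eight of ten; this step is among those counted and lies inside that span.

Given a further step of the class, the reaction energy at B3LYP-D3(BJ)/def2-SVP is estimated as the one at B3LYP/def2-SVP plus 4.8 kcal/mol; the margin is 0.5 kcal/mol, that span's farthest reach from its median; the margin tells how well the one level can stand in for the other in this class, not how accurate either is.

Worked on this step, 10.2 kcal/mol plus 4.8 kcal/mol makes 15.0 kcal/mol, against 15.1 kcal/mol at B3LYP-D3(BJ)/def2-SVP, 0.1 kcal/mol away, inside the margin.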